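What has to be broken and made in `CC(=O)OC[C:8]1=[CH:7][CH:4]=[CH:9][S:5][C:1]1(C)C>>CC(=O)OC[C:8](/[CH:7]=[CH:4]\[CH:9]=[S:5])=[C:1](C)C`, and what stands on each side of the arrow?

Start with the bonds, by their labels. S5-C1 breaks, and no new bond joins two atoms that were apart in the reactant. S5-C9 rises to a double bond, C1-C8 rises to a double bond and C7-C4 rises to a double bond; C8-C7 drops to a single bond and C4-C9 drops to a single bond.

The step drawn here, read from left to right, is a six-electron ring opening of a 2H-thiopyran, in which the bond from sulfur to the saturated ring carbon breaks, to an open-chain thiocarbonyl compound with a cis middle double bond.

Now take the left side. The reactant is a six-membered ring of five carbons and one sulfur, with S5 standing between C9 and C1. C1 carries two methyl groups, and C8 carries a methylene group bonded to the oxygen of an acetate ester. Neither C1 nor C8 has a hydrogen, whereas C7, C4 and C9 have one each.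

On the right side, the molecule is an open chain with S5 at one end, bonded to C9 alone. C1 has four neighbours on the left, S5, C8 and the two methyl carbons, and three on the right. C8 is the branch point of the chain, bonded to C1, C7 and the methylene group.

Electronic energies in the gas phase are used throughout; only the level of the energy changes: the geometries are those of B3LYP-D3(BJ)/def2-SVP; by reaction energy is meant the difference between the reactant and the product, each at its lowest located minimum.

This step's reaction energy reads 15.9 kcal/mol at B3LYP-D3(BJ)/def2-SVP and 19.5 kcal/mol at ωB97M-V/def2-TZVP: the reaction energy shifts by +3.6 kcal/mol.

In this class, with 290 steps counted, the same change of level shifts the reaction energy by +5.6 kcal/mol in the median, by +3.8 kcal/mol to +7.0 kcal/mol in eight of ten; this step, one of those counted, lies under that span.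

For a further step in this class, add 5.6 kcal/mol to the value at B3LYP-D3(BJ)/def2-SVP, and the result estimates its reaction energy at ωB97M-V/def2-TZVP, give or take 1.8 kcal/mol (how far the span above reaches from its median); the margin tells how well the one level can stand in for the other in this class, not how accurate either is.

Worked on this step, 15.9 kcal/mol plus 5.6 kcal/mol makes 21.5 kcal/mol; the value computed at ωB97M-V/def2-TZVP is 19.5 kcal/mol, 2.0 kcal/mol away, outside the margin.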